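`c1cncc(/[CH:2]=[CH:3]/[CH2:9][O:8][CH:1]=[CH2:7])c1`

A pyridine ring stands on C2 of the reactant, attached through the ring carbon that is separated from the ring nitrogen by one ring carbon, and C2 also carries one hydrogen. C2 is doubly bonded to C3, and the pyridine ring and C9 lie trans across that double bond. C3 carries one hydrogen and is joined to the methylene carbon C9. C9 is bonded to the ether oxygen O8. On its other side O8 carries a vinyl group, in which C1 is the carbon attached to oxygen and C7 is the methylene end. The molecule is `c1cncc(/[CH:2]=[CH:3]/[CH2:9][O:8][CH:1]=[CH2:7])c1`. Read along the chain, C2, C3, C9, O8, C1 and C7 are six linked atoms with a double bond at each end, and the pyridine ring on C2 is the only substituent on them other than hydrogen.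

In the one step drawn, the two ends of this chain meet: C7-C2 forms, which closes a ring of six reacting atoms at the transition state, and O8-C9 breaks. In the same step, C1-O8 rises to a double bond, C9-C3 rises to a double bond, C7-C1 drops to a single bond, and C3-C2 drops to a single bond.

The product is `c1cncc([C@H:2]([CH2:7][CH:1]=[O:8])[CH:3]=[CH2:9])c1`. The pyridine ring stays on C2, and none of its ring bonds changes. C2 is now a stereocentre as drawn, bearing the hydrogen, the pyridine ring, C3 and C7. C3 and C9 make up a vinyl group on C2, with C9 as its methylene end. C7 is a methylene link between C2 and C1, and C1 with O8 makes up an aldehyde group at the end of that branch. The ether link of the reactant is gone.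

A card of this reaction's class is counted over 54 reactions that we have computed ourselves, each with a path that joins its two ends; each is, as drawn, a Claisen-type [3,3]-sigmatropic rearrangement of an allyl vinyl or allyl aryl ether, sulfide or amine; all of them are computed here along the path that passes through a boat-shaped saddle point, start from a 6-substituted allyl vinyl ether, and vary in the (E) group on the end carbon of the allyl part. A barrier counts from the minimum at the reactant end of the path; all energies are electronic, at ωB97M-V/def2-TZVP//B3LYP-D3(BJ)/def2-SVP in the gas phase. From 35.6 kcal/mol to 38.0 kcal/mol run the middle eight tenths of the card's barriers; the median of all is 37.1 kcal/mol. With each member left out in turn, the median of the others misses its barrier by 0.7 kcal/mol on the mean and comes within two kcal/mol for 93% of them. The card's estimate for this reaction, made without it, comes to 37.1 kcal/mol. Calculated, the barrier is 37.2 kcal/mol. This barrier lies inside the span in which eight of ten of the card's barriers lie. At 0.1 kcal/mol too low, the estimate's miss is smaller than the card's mean error of 0.7 kcal/mol. At the saddle point, for C7-C2 the card's middle eight tenths run from 2.40 Å to 2.48 Å, the card's estimate is 2.45 Å, the calculated length 2.46 Å; for O8-C9 the card's middle eight tenths run from 1.98 Å to 2.08 Å, the card's estimate is 2.03 Å, the calculated length 2.05 Å. As judged by how far its bonds have changed, the saddle point is central.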